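In `C[C:2]#[C:1]C.c1coc(O[BH:3]Oc2ccco2)c1>>C/[C:2](=[CH:1]\C)[B:3](Oc1ccco1)Oc1ccco1`, the bonds C2-B3 and C1-H3 have to be made and the bond B3-H3 has to be broken. The step drawn here, read from left to right, is a hydroboration of an alkyne by a free monomeric borane, boron and hydrogen adding to one side over four centres. The alkyne `C[C:2]#[C:1]C` is a chain of four carbons with its triple bond in the middle: C1 and C2 are the two inner carbons, and each of them carries one methyl group beyond the triple bond. The two ends of that triple bond are alike as drawn, and the labels tell which carbon receives boron and which receives hydrogen. The borane `[BH:3](Oc1ccco1)Oc1ccco1` has a boron atom, B3, with three neighbours: the hydrogen H3 and two oxygen atoms. No charge is drawn on B3. Each of the two oxygen atoms links B3 to a furan ring, a five-membered ring of four carbons and one oxygen, and it is attached at the ring carbon next to the ring oxygen. The two substituents on B3 are identical. C2-C1, a triple bond in the alkyne, is a double bond in the product `C/[CH:1]=[C:2](\C)[B:3](Oc1ccco1)Oc1ccco1`. There C1 bears the former H3 and a methyl group, C2 bears B3 and a methyl group, and the two methyl groups stand cis across the double bond, as do H3 and B3. One level throughout, B3LYP-D3(BJ)/def2-SVP, gas phase, geometries and harmonic frequencies included; in this class two molecules meet at the saddle point; each barrier is taken from the separated molecules. Vibrations keep half a quantum each even at absolute zero: the zero-point energy; its change on the way to the saddle point goes into the barrier. This step's barrier goes from 16.6 kcal/mol in electronic energy to 17.0 kcal/mol with zero-point energy: by +0.4 kcal/mol. In the 76 steps counted for this class the median correction is +1.8 kcal/mol, four in five from +0.1 kcal/mol to +2.2 kcal/mol; this step's correction lies inside that range. To estimate a further step of this class, add 1.8 kcal/mol to its electronic barrier and expect to be within 1.7 kcal/mol, as for at least four in five counted steps. For this step the sum is 18.4 kcal/mol, the computed barrier 17.0 kcal/mol: a gap of 1.4 kcal/mol, inside the margin.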